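The forecaster thought first of a single shift running across six atoms. Put the structures in front of you: `CC(=O)OCc1c[cH:4][cH:9][cH:2][c:7]1[O:5][CH2:10][CH:3]=[CH2:11]>>CC(=O)OCC1=C[CH:4]=[CH:9][C@@H:2]([CH2:11][CH:3]=[CH2:10])[C:7]1=[O:5]`. The step drawn here, read from left to right, is a Claisen-type [3,3]-sigmatropic rearrangement of an allyl vinyl or allyl aryl ether, sulfide or amine.

Read the drawing with me. What is joined to what on the left? O5 sits on the ring carbon C7, and C10 ties it to a three-carbon allyl chain running C10, C3, C11. The acetoxymethyl group stands on the other ring carbon next to C7, and C2 is the free neighbour of C7. What has changed on the right? One bond forms and one breaks: C2-C11 is the new bond, and O5-C10 is lost. C7-O5 rises to a double bond, and C10-C3 rises to a double bond as well. C3-C11 drops to a single bond. In the ring, C2-C7 and C2-C9 drop to single bonds, and C9-C4 rises to a double bond. C2 now bears a hydrogen and the allyl chain. The saddle point in question is the boat one: the six atoms O5, C10, C3, C11, C2 and C7 lie roughly as in the boat form of cyclohexane.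

So how high should the climb be? The forecaster reasoned that the ring must give up its benzene character. That loss should make the step demanding even for a chair. The forecaster expected a boat to demand still more, with poorer overlap among the six atoms. The acetoxymethyl group should be too remote to change the barrier much.

What about the two bonds at the saddle point? The forecaster pictured a loose and somewhat dissociative shift. O5-C10 should stretch well past its normal length. C2-C11 should stay long because C2 would be reluctant to pyramidalize.

And where on the path should the saddle point lie? The forecaster reasoned that the lost ring character would put the product above the reactant. That should pull the transition state toward the product. The long distances should keep it from being truly late. The forecaster judged the transition state central.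

Now for the calculation, where barriers are counted from the reactant at its lowest located minimum; unless something else is named they are given in electronic energy, in the gas phase, at ωB97M-V/def2-TZVP//B3LYP-D3(BJ)/def2-SVP. Start with the two sides of the step: the calculation has a reaction energy of 8.3 kcal/mol in electronic energy between the separate, relaxed molecules of the two sides at ωB97M-V/def2-TZVP//B3LYP-D3(BJ)/def2-SVP in the gas phase. Now the climb itself, which comes out as a 43.8 kcal/mol barrier in electronic energy above the reactant at its lowest located minimum at ωB97M-V/def2-TZVP//B3LYP-D3(BJ)/def2-SVP in the gas phase. The blind forecast of 36.0 kcal/mol for the barrier in electronic energy above the reactant at its lowest located minimum at ωB97M-V/def2-TZVP//B3LYP-D3(BJ)/def2-SVP in the gas phase lies 7.8 kcal/mol under the calculated value.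

Take the breaking bond next. You begin with O5-C10 at 1.43 Å at the reactant end of the path and arrive at O5-C10 at 2.27 Å at the transition state. The forecast of 1.98 Å for O5-C10 is 0.29 Å shorter than the calculated value.

Then the forming bond. Here you find C2-C11 at 1.56 Å at the product end of the path and C2-C11 at 2.27 Å at the transition state. The forecast of 2.25 Å for C2-C11 is 0.02 Å shorter than the calculated value and counts as a hit.

For what comes now, the charges are IAO charges and the bond orders are of Wiberg's kind, in the IAO basis, at B3LYP-D3(BJ)/def2-SVP. What do the two ends of the breaking bond carry? O5 has a charge of -0.37 e on O5 at the reactant end of the path and a charge of -0.47 e on O5 at the transition state. C10 has a charge of -0.04 e on C10 at the reactant end of the path and a charge of -0.16 e on C10 at the transition state.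

What about the bonds around the six atoms? The saddle point has a bond order of 1.49 for C7-O5, a bond order of 1.56 for C10-C3 and a bond order of 1.41 for C3-C11. In the ring you read a bond order of 1.17 for C2-C7, a bond order of 1.27 for C2-C9 and a bond order of 1.57 for C9-C4.

How far have the two main bonds come? The optimised structure has a bond order of 0.35 for C2-C11 and a bond order of 0.21 for O5-C10. C2-C11 has made 37% of its change in bond order, and O5-C10 has made 77% of its change in bond order. At the transition state, O5-C10 is further along than C2-C11. Along the path the bonds change in one stage, and along the path O5-C10 changes before C2-C11. The two forming and breaking bonds have made 57% of their change in bond order on average at the transition state. The blind forecast that the transition state would be central holds: this is a central transition state.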